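What sits on the atoms that will react? In `COC(=O)[CH:9]=[C:8](C)C` the double bond joins C9, which bears the ester group and one hydrogen, to C8, which bears two methyl groups and no hydrogen. In `[CH2:2]=[N+:5]=[N-:7]` three atoms stand in a row: a methylene end at C2, a middle atom N5 with the formal positive charge, and a terminal N7 with the formal negative charge. The row has two ends and the double bond has two carbons, so two pairings exist, and each closes a ring of five atoms.

In one pairing, `[CH2:2]=[N+:5]=[N-:7].COC(=O)[CH:9]=[C:8](C)C>>COC(=O)[C@H:9]1[N:7]=[N:5][CH2:2][C:8]1(C)C`, C2-C8 forms and N7-C9 forms. This is the methoxycarbonyl-bearing carbon at nitrogen path, and its product `COC(=O)[C@H:9]1[N:7]=[N:5][CH2:2][C:8]1(C)C` has the ester-bearing C9 joined to N7. In the other pairing, `[CH2:2]=[N+:5]=[N-:7].COC(=O)[CH:9]=[C:8](C)C>>COC(=O)[C@@H:9]1[CH2:2][N:5]=[N:7][C:8]1(C)C`, C2-C9 forms and N7-C8 forms. This is the methoxycarbonyl-bearing carbon at carbon path, and in its product `COC(=O)[C@@H:9]1[CH2:2][N:5]=[N:7][C:8]1(C)C` the ester-bearing C9 is joined to C2. On both paths C8-C9 drops to a single bond, and C2-N5 drops to a single bond as well.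

Which pairing should carry the lower barrier? The forecaster reasoned that the filled orbital of the dipole and the empty orbital of the alkene would matter most. It reasoned that the filled orbital would be largest at C2, and it thought that the empty orbital would sit mainly on C8. The best match would then put C2 onto C8 and N7 onto C9. The forecaster thought that the two methyl groups on C8 would dampen this preference and leave it standing. The forecaster expected that the path with the ester-bearing carbon at nitrogen would have the lower barrier.

Unless something else is named, an energy here is an electronic energy at ωB97M-V/def2-TZVP on geometries from B3LYP-D3(BJ)/def2-SVP in the gas phase, and a barrier is counted from the separated molecules. As for the two barriers, the blind forecast that the methoxycarbonyl-bearing carbon at nitrogen path would have the lower barrier does not hold: the barrier in electronic energy above the separated molecules at ωB97M-V/def2-TZVP//B3LYP-D3(BJ)/def2-SVP in the gas phase on the methoxycarbonyl-bearing carbon at nitrogen path, 15.3 kcal/mol, and that on the methoxycarbonyl-bearing carbon at carbon path, 16.2 kcal/mol, are about the same.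

What do the two saddle points look like? The bond orders are of Wiberg's kind, in the IAO basis and the charges are IAO charges, at B3LYP-D3(BJ)/def2-SVP. At each transition state the reacting atoms form a ring of five atoms, and the ester carbonyl group is s-cis to the reacting C8-C9 double bond. Where do the new bonds stand on the path with the ester-bearing carbon at nitrogen? Its saddle point shows lengths of 2.13 Å for C2-C8 and 2.43 Å for N7-C9 at the transition state of the methoxycarbonyl-bearing carbon at nitrogen path. Which of the two bonds has come further there? At the transition state of the methoxycarbonyl-bearing carbon at nitrogen path, C2-C8 is further along than N7-C9. On the other path the saddle point shows lengths of 2.26 Å for C2-C9 and 2.18 Å for N7-C8 at the transition state of the methoxycarbonyl-bearing carbon at carbon path. How close does each saddle point stand to the starting molecules? The transition state is early in both paths.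

How wide is the gap between the two barriers, and can it separate the paths? The barrier in electronic energy above the separated molecules at ωB97M-V/def2-TZVP//B3LYP-D3(BJ)/def2-SVP in the gas phase of the methoxycarbonyl-bearing carbon at carbon path and that of the methoxycarbonyl-bearing carbon at nitrogen path lie 0.9 kcal/mol apart, which counts as about the same. The methoxycarbonyl-bearing carbon at nitrogen path and the methoxycarbonyl-bearing carbon at carbon path lie too close to name a winner.

Does charge at the saddle points set them apart? Take the atoms one at a time, beginning with the methylene end. The charge on C2 at the transition state of the methoxycarbonyl-bearing carbon at nitrogen path, -0.27 e, and that at the transition state of the methoxycarbonyl-bearing carbon at carbon path, -0.26 e, are about the same. At the nitrogen end, the charge on N7 at the transition state of the methoxycarbonyl-bearing carbon at carbon path, -0.10 e, is more negative than that at the transition state of the methoxycarbonyl-bearing carbon at nitrogen path, -0.06 e. What of the two carbons of the former double bond? Where the ester-bearing carbon meets nitrogen, the saddle point has 0.06 e on C8 at the transition state of the methoxycarbonyl-bearing carbon at nitrogen path and -0.26 e on C9. Where the ester-bearing carbon meets the methylene end, the saddle point has 0.05 e on C8 at the transition state of the methoxycarbonyl-bearing carbon at carbon path and -0.22 e on C9.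

What lies beyond the saddle points? Both products are rings of five atoms, and they differ in the neighbours of C9. The reaction energy in electronic energy between the separate, relaxed molecules of the two sides at ωB97M-V/def2-TZVP//B3LYP-D3(BJ)/def2-SVP in the gas phase on the methoxycarbonyl-bearing carbon at nitrogen path, -33.2 kcal/mol, is higher than that on the methoxycarbonyl-bearing carbon at carbon path, -38.5 kcal/mol.

Last, how much do the barriers hang on the method that supplies the energy? The barrier in electronic energy above the separated molecules at B3LYP-D3(BJ)/def2-SVP in the gas phase on the methoxycarbonyl-bearing carbon at nitrogen path, 12.3 kcal/mol, and that on the methoxycarbonyl-bearing carbon at carbon path, 13.0 kcal/mol, are about the same.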